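`C[N+:2](=[CH2:4])[CH2-:8].c1cncc([C:1]#[CH:9])c1>>C[N:2]1[CH2:4][CH:9]=[C:1](c2cccnc2)[CH2:8]1`

`C=C/[CH:4]=[N+:2](/C)[CH2-:8].c1cncc([C:1]#[CH:9])c1>>C=C[C@@H:4]1[N:2](C)[CH2:8][C:1](c2cccnc2)=[CH:9]1`

The pair shown is made of two reactions of a single class: each time, from left to right as drawn, a 1,3-dipolar cycloaddition of an azomethine ylide to an alkyne.

The hydrogen member has a hydrogen on C4 where the vinyl member has a vinyl group; that is the single change between the two drawings. On the left-hand side of each reaction stand two molecules. One is the azomethine ylide, a chain of C4, N2 and C8 with a methyl group on N2, a double bond C4-N2, a positive charge on N2 and a negative charge on C8. The other is the alkyne, with the triple bond C9-C1, a pyridine ring on C1 and a hydrogen on C9. On the right-hand side of each reaction stands one molecule, built around a ring of five atoms: N2, C4, C9, C1 and C8. The new bonds are C4-C9 and C8-C1. C4-N2 drops to a single bond, C9-C1 becomes a double bond, and the two formal charges are gone. In the vinyl member the vinyl group stands on C4 on both sides, directly on an atom whose bonds change: on the left-hand side on the double-bonded carbon of the ylide, on the right-hand side on a ring carbon bonded to N2 and C9.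

Lower means more negative or less positive, and a lower member is named only where the two differ by more than 1.0 kcal/mol; a reaction energy is, for both members, the difference between the separate, relaxed molecules of the two sides, left-hand side subtracted from right-hand side; reactants and products keep the structures optimised at B3LYP-D3(BJ)/def2-SVP, at whichever level their energy is computed; the four reaction energies are electronic energies, computed for the gas phase.

At B3LYP/def2-SVP the reaction energy of the hydrogen member is -80.0 kcal/mol and that of the vinyl member -70.2 kcal/mol; the two differ by 9.8 kcal/mol, with the hydrogen member the lower.

The hydrogen member has a reaction energy of -86.5 kcal/mol at B3LYP-D3(BJ)/def2-SVP, the vinyl member one of -77.7 kcal/mol, so that the hydrogen member lies 8.8 kcal/mol lower.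

Run the vinyl member's reaction forwards and the hydrogen member's backwards, on paper: the energy of that exchange is the vinyl member's reaction energy less the hydrogen member's.

The hydrogen member's reaction energy shifts by -6.5 kcal/mol between B3LYP/def2-SVP and B3LYP-D3(BJ)/def2-SVP; the vinyl member's shifts by -7.5 kcal/mol; the difference was +9.8 kcal/mol and becomes +8.8 kcal/mol: a change of 1.0 kcal/mol.

For this class the count runs over 876 pairs, which draw on 582 reactions: a reaction energy shifts by 7.5 kcal/mol in the median, a difference by 0.6 kcal/mol (sizes only); eight in ten differences change by 1.2 kcal/mol at most; of 784 pairs with a lower member at B3LYP/def2-SVP, that member is still the lower at B3LYP-D3(BJ)/def2-SVP in 755, the other one in none, and the call is too close in 29; this pair was itself counted for the class.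

For one more pair from the class, no correction is applied: the difference at B3LYP/def2-SVP is taken over at B3LYP-D3(BJ)/def2-SVP, and eight times out of ten that misses by 1.2 kcal/mol or less; the lower member stays the lower in 755 of 784 pairs that can be ranked; a difference changes by 0.6 kcal/mol in the median, a reaction energy on its own shifts by 7.5 kcal/mol: at least twice as much; agreement between the two settings is counted; the accuracy of either level is a separate matter.

This pair's own difference changes by 1.0 kcal/mol between the two settings, within the rule's 1.2 kcal/mol; at B3LYP/def2-SVP as at B3LYP-D3(BJ)/def2-SVP, the lower reaction energy belongs to the hydrogen member.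

How often such an estimate holds was counted on some computed cases of the class; for further cases it may hold less often.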